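`CS[C:2](=[S:9])[O:5][CH2:1][CH2:3]c1c(F)c(F)c(F)c(F)c1F`

The bonds to be made and broken are these: H3-S9 forms, while H3-C3 and C1-O5 break, in the reaction `CS[C:2](=[S:9])[O:5][CH2:1][CH2:3]c1c(F)c(F)c(F)c(F)c1F>>CS[C:2]([SH:9])=[O:5].Fc1c(F)c(F)c([CH:3]=[CH2:1])c(F)c1F`. As drawn, from left to right, this step is a Chugaev elimination. The single reactant, `CS[C:2](=[S:9])[O:5][CH2:1][CH2:3]c1c(F)c(F)c(F)c(F)c1F`, is a xanthate ester. Its central carbon C2 carries the thione sulfur S9, a methylthio group and the oxygen O5, and O5 links C2 to a two-carbon chain that ends in a pentafluorophenyl group. Within that chain, C1 is the methylene carbon bonded to O5, and C3 is the methylene carbon bonded directly to the ring; H3 is one of the two hydrogens on C3. Each of the five other ring carbons bears a fluorine atom. The product side holds two separate molecules. One is `CS[C:2](=[O:5])[SH:9]`, built on C2, which bears the methylthio group: here O5-C2 rises to a double bond and C2-S9 drops to a single bond, and S9 carries the former H3 as a thiol hydrogen. The other is `[CH2:1]=[CH:3]c1c(F)c(F)c(F)c(F)c1F`, pentafluorostyrene, in which C3-C1 rises to a double bond. In that alkene C3 bears the pentafluorophenyl group and a single hydrogen, and C1 is the terminal methylene. At the transition state the reacting atoms form a ring of six atoms: H3, S9, C2, O5, C1 and C3. Both levels are run on one set of geometries, from B3LYP-D3(BJ)/def2-SVP; a reaction energy is the difference between the separate, relaxed molecules of the two sides; all energies are electronic energies in the gas phase. This step's reaction energy is 14.4 kcal/mol at B3LYP-D3(BJ)/def2-SVP and 13.4 kcal/mol at ωB97M-V/def2-TZVP: a shift of -1.0 kcal/mol. In this class, with 224 steps counted, the same change of level shifts the reaction energy by -2.2 kcal/mol in the median, by -3.4 kcal/mol to -0.6 kcal/mol in eight of ten; among those counted, this step lies inside that span. On a further step of the class, its reaction energy at B3LYP-D3(BJ)/def2-SVP less 2.2 kcal/mol stands for the one at ωB97M-V/def2-TZVP, give or take 1.6 kcal/mol, that span's farthest reach from its median; the margin tells how well the one level can stand in for the other in this class, not how accurate either is; a margin of more than half the median (1.6 kcal/mol on 2.2 kcal/mol) leaves the sign of the shift settled in eight cases of ten and its size open between -3.4 kcal/mol and -0.6 kcal/mol: what carries over is which way, not how far. For this step the rule yields 14.4 kcal/mol less 2.2 kcal/mol, that is 12.2 kcal/mol; at ωB97M-V/def2-TZVP the calculation gives 13.4 kcal/mol; the two values lie 1.2 kcal/mol apart, inside the margin; if the 2.2 kcal/mol is left out, the gap comes to 1.0 kcal/mol, which is less: this step fares better without the rule.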